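`COC[C:2](=[O:6])/[CH:5]=[C:7](/C)[O:1][SiH:9](C)C`

O6-Si9 is the bond to be made, and O1-Si9 is the bond to be broken. Si9 carries its two methyl groups and its hydrogen from O1 over to O6. In the reactant `COC[C:2](=[O:6])/[CH:5]=[C:7](/C)[O:1][SiH:9](C)C`, O6 is doubly bonded to C2, C5 is doubly bonded to C7, and O1 is singly bonded to C7. C2 bears the methoxymethyl group and C7 a methyl group. On the way to the product `COC/[C:2](=[CH:5]/[C:7](C)=[O:1])[O:6][SiH:9](C)C`, C2-C5 rises to a double bond, C7-O1 rises to a double bond, O6-C2 drops to a single bond and C5-C7 drops to a single bond. The step drawn here, read from left to right, is a 1,5-shift of a silyl group between the two oxygens of a silyl enol ether of a 1,3-dicarbonyl compound.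

Where does the saddle point of this step come from? The saddle point and the minima on both sides were optimised at B3LYP-D3(BJ)/def2-SVP in the gas phase, and this is the geometry's own level. Every other level here is a single point on those geometries.

What does leaving the geometry's own level do to the barrier? Unless something else is named, an energy here is an electronic energy at B3LYP-D3(BJ)/def2-SVP in the gas phase, and a barrier is counted from the reactant at its lowest located minimum. The single points now come in turn. In electronic energy in the gas phase, the change from B3LYP-D3(BJ)/def2-SVP to B3LYP/6-31G(d)//B3LYP-D3(BJ)/def2-SVP moves the barrier, counted from the reactant at its lowest located minimum, by 0.7 kcal/mol, which counts as about the same. The next one keeps that basis set and takes a different functional. In electronic energy in the gas phase, the change from B3LYP-D3(BJ)/def2-SVP to M06-2X/6-31G(d)//B3LYP-D3(BJ)/def2-SVP moves the barrier, counted from the reactant at its lowest located minimum, by 0.3 kcal/mol, which counts as about the same. The one after it keeps that functional and takes a different basis set. In electronic energy in the gas phase, the change from B3LYP-D3(BJ)/def2-SVP to M06-2X/def2-TZVP//B3LYP-D3(BJ)/def2-SVP moves the barrier, counted from the reactant at its lowest located minimum, by 0.9 kcal/mol, which counts as about the same. Two levels remain on that basis set, each with a functional of its own. For the one, in electronic energy in the gas phase, the change from B3LYP-D3(BJ)/def2-SVP to ωB97M-V/def2-TZVP//B3LYP-D3(BJ)/def2-SVP moves the barrier, counted from the reactant at its lowest located minimum, by 0.5 kcal/mol, which counts as about the same. For the other, in electronic energy in the gas phase, the change from B3LYP-D3(BJ)/def2-SVP to ωB97X-D/def2-TZVP//B3LYP-D3(BJ)/def2-SVP moves the barrier, counted from the reactant at its lowest located minimum, by 0.7 kcal/mol, which counts as about the same.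

With the shifts told, what are the barriers themselves? Level by level, with the saddle point and the minima on both sides kept as optimised at B3LYP-D3(BJ)/def2-SVP, the barrier in electronic energy above the reactant at its lowest located minimum in the gas phase comes to 7.2 kcal/mol at B3LYP-D3(BJ)/def2-SVP, 6.5 kcal/mol at B3LYP/6-31G(d), 6.9 kcal/mol at M06-2X/6-31G(d), 8.1 kcal/mol at M06-2X/def2-TZVP, 6.7 kcal/mol at ωB97M-V/def2-TZVP and 7.9 kcal/mol at ωB97X-D/def2-TZVP.

One question remains: how do the two sides of the step stand against each other in energy at each level? The calculation starts with a reaction energy in electronic energy between the separate, relaxed molecules of the two sides at B3LYP-D3(BJ)/def2-SVP in the gas phase that comes to 0.1 kcal/mol. Beside it stands a reaction energy in electronic energy between the separate, relaxed molecules of the two sides at B3LYP/6-31G(d)//B3LYP-D3(BJ)/def2-SVP in the gas phase that comes to 0.1 kcal/mol. Next comes a reaction energy in electronic energy between the separate, relaxed molecules of the two sides at M06-2X/6-31G(d)//B3LYP-D3(BJ)/def2-SVP in the gas phase that comes to -0.4 kcal/mol. Then there is a reaction energy in electronic energy between the separate, relaxed molecules of the two sides at M06-2X/def2-TZVP//B3LYP-D3(BJ)/def2-SVP in the gas phase that comes to -0.4 kcal/mol. A further single point brings a reaction energy in electronic energy between the separate, relaxed molecules of the two sides at ωB97M-V/def2-TZVP//B3LYP-D3(BJ)/def2-SVP in the gas phase that comes to -0.3 kcal/mol. The remaining level brings a reaction energy in electronic energy between the separate, relaxed molecules of the two sides at ωB97X-D/def2-TZVP//B3LYP-D3(BJ)/def2-SVP in the gas phase that comes to -0.2 kcal/mol.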